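The bonds that have to be made and broken are read from the labels of `C[C:9]#[N+:5][N-:2]/[C:6](C)=[C:8](/C1CCC1)[CH3:7]>>C/[CH:9]=[N:5]/[N:2]=[C:6](/C)[C:8](C1CCC1)=[CH2:7]`: H7-C9 forms and H7-C7 breaks. As drawn, from left to right, this step is a [1,6] shift of hydrogen from a methyl group, cis to the dipole on the far carbon of the vinyl group, to the nitrile carbon of an N-vinyl nitrile imine, giving an azine. This shift is one of two rival steps of this nitrile imine, and this calculation does not show it to beat the other, ring closure to a 4H-pyrazole.

What does the reactant carry at its reacting atoms? C9 bears a methyl group and is joined by a triple bond to N5, which carries the formal positive charge. N2, joined to N5 by a single bond, carries the formal negative charge and is bonded to C6. C6 bears a methyl group of its own and a double bond to C8, and C8 bears a cyclobutyl group and the methyl carbon C7.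

Where does the hydrogen go? H7 passes from C7 to C9, and C7 becomes a methylene end. C9 now bears a methyl group, the former H7 and a double bond to N5, where the reactant has a triple bond.

What happens along the carbon chain? C7-C8 rises to a double bond, C8-C6 drops to a single bond, and C6-N2 rises to a double bond.

What remains of the formal charges? In the product `C=C(/C(C)=N\N=C\C)C1CCC1` both nitrogens are formally uncharged.

One level serves throughout, B3LYP-D3(BJ)/def2-SVP, and the energies are electronic; a barrier is counted from the reactant at its lowest located minimum; the structures are the gas-phase ones throughout, and a solvent model is laid on them in single-point calculations. For this step a barrier of 22.9 kcal/mol in the gas phase stands beside one of 22.6 kcal/mol in a conductor-like polarizable continuum model of toluene: the change of medium shifts the barrier by -0.3 kcal/mol. Taking the 99 counted steps of the class together, the barrier shifts by a median of -0.3 kcal/mol, in eight of ten steps by -0.5 kcal/mol to -0.1 kcal/mol; this step is one of the counted; it lies within that span. If a further step of this class is in question, the estimate of the barrier in the conductor-like model of toluene is the value in the gas phase less 0.3 kcal/mol, in most cases within 0.2 kcal/mol (so far does the span reach from its median); the margin speaks of the shift alone and leaves open whether the continuum model is right; more than half of the median shift is margin here (0.2 kcal/mol of 0.3 kcal/mol): the direction carries to a further step, the size much less so. For the step at hand, 22.9 kcal/mol less 0.3 kcal/mol gives 22.6 kcal/mol, the very value computed in the conductor-like model of toluene, to the tenth; with nothing taken off the gap would be 0.3 kcal/mol.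

How often such an estimate holds was counted on some computed cases of the class; for further cases it may hold less often.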